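Look at this reaction with the forecaster's eyes, structures and nothing more: `C1CCC([C:1]([CH:5]=[C:6]=[O:4])=[O:2])C1.[CH:10]#[CH:3]>>C1CCC([c:1]2[cH:5][c:6](=[O:4])[cH:3][cH:10][o:2]2)C1`. The forecaster pictured O2, C1, C5 and C6 as one four-atom unit. The step drawn here, read from left to right, is a [4+2] cycloaddition of an alpha-oxoketene with an alkyne to a 4H-pyran-4-one. Partner A is `[O:4]=[C:6]=[CH:5][C:1](=[O:2])C1CCCC1`, which bears C1, O2, O4, C5 and C6, and partner B is `[CH:10]#[CH:3]`, which bears C3 and C10.

You can read the connections straight off the drawing. O2 is double-bonded to C1, and C1 carries the cyclopentyl ring and is joined to C5. C5 is joined to C6, and C6 is double-bonded to O4. C3 and C10 are joined by a triple bond. O2-C10 and C6-C3 are the two bonds that form. The product carries a six-membered ring with one oxygen in it.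

Which end of the reacting pair would attract attention? The forecaster reasoned that C6 would be strongly electrophilic because it carried the cumulated carbonyl and sat in conjugation with the acyl group. The electron pair of the alkyne should be pulled toward C6. What should the transition state look like, then? The forecaster expected C6-C3 to be already well developed there. The forecaster judged O2-C10 to be still long, since it thought the carbonyl oxygen a weak nucleophile toward an unactivated alkyne carbon.

And the barrier? The forecaster thought partner B a poor reactant, since its triple bond would bring no polarization and bending its linear frame would cost energy. The forecaster argued that partner A should be highly reactive, with its oxadiene already planar and electron-poor. It reasoned that the barrier should come from balancing the reactive partner against the inert one. Where would the transition state sit along the path? The forecaster concluded that it would sit about midway overall, with one bond well formed and the other barely begun in a strongly exothermic step.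

Now to the calculation, and to its terms: the level is ωB97M-V/def2-TZVP//B3LYP-D3(BJ)/def2-SVP in the gas phase and the energies are given in electronic energy, unless something else is named; a barrier is counted from the separated molecules. For the step as a whole, you get a -57.9 kcal/mol reaction energy in electronic energy between the separate, relaxed molecules of the two sides at ωB97M-V/def2-TZVP//B3LYP-D3(BJ)/def2-SVP in the gas phase. How high is the climb on the way there? The barrier in electronic energy above the separated molecules in the gas phase, always with the saddle point and the minima on both sides as optimised at B3LYP-D3(BJ)/def2-SVP, comes to 16.2 kcal/mol at B3LYP-D3(BJ)/def2-SVP, 19.0 kcal/mol at B3LYP/6-31G(d), 24.1 kcal/mol at M06-2X/6-311+G(d,p), 20.8 kcal/mol at ωB97X-D/def2-SVP and 23.5 kcal/mol at ωB97M-V/def2-TZVP. The blind forecast of 26.0 kcal/mol for the barrier in electronic energy above the separated molecules at ωB97M-V/def2-TZVP//B3LYP-D3(BJ)/def2-SVP in the gas phase lies 2.5 kcal/mol over the calculated value.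

Which frontier pair lies closer in energy? The gap from the HOMO of partner B to the LUMO of partner A at B3LYP-D3(BJ)/def2-SVP, 6.4 eV, is smaller than the gap from the HOMO of partner A to the LUMO of partner B at B3LYP-D3(BJ)/def2-SVP, 7.8 eV. The path runs in one stage, and its saddle point has a single imaginary frequency of 468i cm-1.

What about the carbon-carbon contact at that saddle point? The optimised structure has C6-C3 at 2.12 Å at the transition state. The forecast of 2.05 Å for C6-C3 is 0.07 Å shorter than the calculated value and counts as a hit. Turn now to the contact at the oxygen, where you find O2-C10 at 2.17 Å. The forecast of 2.55 Å for O2-C10 is 0.38 Å longer than the calculated value.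

What does the motion across the saddle point do to these two contacts? C6-C3 makes up 72% of the stretching of the two forming bonds in the imaginary mode, and O2-C10 makes up 28% of the stretching of the two forming bonds in the imaginary mode.

Next you need a measure for the bonds: by bond order is meant the Wiberg bond order in the IAO basis, by charge the IAO charge, at B3LYP-D3(BJ)/def2-SVP. How far have they come at the saddle point? The two new bonds stand at a bond order of 0.31 for C6-C3 at the transition state and a bond order of 0.20 for O2-C10. Along the chain of partner A you read a bond order of 1.20 for C1-C5, a bond order of 1.62 for O2-C1 and a bond order of 1.46 for C5-C6. The remaining two are a bond order of 2.56 for C10-C3 and a bond order of 1.95 for O4-C6. C6-C3 has made 29% of its change in bond order, and O2-C10 has made 17% of its change in bond order. Across the pair, the two forming bonds have made 23% of their change in bond order on average. The blind forecast that the transition state would be central does not hold: the transition state is early.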